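The forecaster could see the two drawn structures, the list of bonds that change, and the method to be used; no length, no bond order and no energy of the calculation was in view. The reactant `CC1O[C:3](C)(O)[C:9]1(N)[OH:2]` is a four-membered ring made of one oxygen and three carbons. C3 and C9 are neighbours in that ring. C3 bears a methyl group and a hydroxyl group, and C9 bears an amino group and the hydroxyl group made of O2 and H2. In the product `CC(O[CH:3](C)O)[C:9](N)=[O:2]` the ring is gone. C3-C9 breaks, O2-H2 breaks, and C3-H2 forms, so the hydrogen that stood on O2 in the reactant stands on C3 in the product. C9 and O2, drawn with a single bond in the reactant, are drawn as the carbonyl group of a primary amide in the product. The four reacting atoms C3, C9, O2 and H2 make up a ring of four at the saddle point.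

From these structures alone the forecaster reasoned toward a barrier, two lengths and the look of the transition state. The forecaster pictured all four reacting atoms as partly bonded at the saddle point. It reasoned that a hydrogen transfer from oxygen to carbon in so small a ring should be costly, because the three atoms involved would want a nearly linear arrangement that four centres could not offer. It thought that the carbon-carbon bond would have to be stretched before C3 could accept the hydrogen. Against this cost the forecaster argued that opening the small ring should give a thermodynamic push, and that the amino group on C9 should stabilise positive character growing there. It also expected the two oxygen substituents on C3 to stabilise the centre formed there. The forecaster concluded that the heat released should place the transition state before the product geometry is developed, but that the demanding hydrogen transfer would keep it from lying close to the reactant. The hydroxyl bond to H2 was expected to be visibly stretched at that point, and the ring bond to be lengthened but still partly intact.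

The geometry comes next. At the saddle point the calculation gives lengths of 1.83 Å for C3-H2 and 1.03 Å for O2-H2 and 2.43 Å for C3-C9 at the transition state. For the bonding behind these lengths a convention is needed: by bond order is meant the Wiberg bond order in the IAO basis, by charge the IAO charge, at B3LYP-D3(BJ)/def2-SVP on the data set's geometries. On that scale the calculation gives a C3-C9 bond order of 0.19 at the transition state and a C3-H2 bond order of 0.19. The hydroxyl bond keeps an O2-H2 bond order of 0.61, and the bond that becomes the carbonyl group shows a C9-O2 bond order of 1.20. Expressed as shares of each bond's change: C3-C9 has made 79% of its change in bond order, O2-H2 has made 29% of its change in bond order, and C3-H2 has made 21% of its change in bond order. Averaged, the three forming and breaking bonds have made 43% of their change in bond order on average, and the calculation assigns a synchronicity of 0.58 at the transition state. The charges are 0.43 e on C9 at the transition state and 0.03 e on C3.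

The question of height remains, and for it the level is B3LYP-D3/TZVP in the gas phase and the energies are given in electronic energy, unless something else is named; a barrier is counted from the reactant as the data set optimised it on its own. The energies are the RGD1 data set's own, at B3LYP-D3/TZVP; the set assigned the saddle point to this reaction with a trained classifier and reports no path followed from it at a DFT level; bond orders and charges are ours, at B3LYP-D3(BJ)/def2-SVP on the data set's geometries. The calculation gives a 57.6 kcal/mol barrier in electronic energy at B3LYP-D3/TZVP in the gas phase (above the reactant as the data set optimised it on its own). Between the two sides it gives a reaction energy of -26.7 kcal/mol in electronic energy at B3LYP-D3/TZVP in the gas phase (between the molecules of the two sides, each as the data set optimised it on its own). For the back reaction it gives an 84.3 kcal/mol reverse barrier in electronic energy at B3LYP-D3/TZVP in the gas phase (above the product as the data set optimised it on its own).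

The verdicts can now be taken item by item. On the height: the blind forecast of 45.0 kcal/mol for the barrier in electronic energy at B3LYP-D3/TZVP in the gas phase (above the reactant as the data set optimised it on its own) came out 12.6 kcal/mol too low. On the ring bond: the blind forecast of 2.10 Å for C3-C9 at the transition state came out 0.33 Å too short. On the hydroxyl bond: the forecast of 1.27 Å for O2-H2 came out 0.24 Å too long. On the look of the saddle point: the blind forecast that the transition state would be central holds: the transition state is central.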